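`C[CH:4]=[N+:5]=[N-:2].C/[N:7]=[CH:6]/CCC#N`

We start at the board with the two bonds that have to be made, C4-C6 and N2-N7, and we write the reaction as drawn right beside them: `C[CH:4]=[N+:5]=[N-:2].C/[N:7]=[CH:6]/CCC#N>>C[C@@H:4]1[N:5]=[N:2][N:7](C)[C@H:6]1CCC#N`. Let us read the left side slowly. In the first molecule, C4 carries a methyl group and a hydrogen and is double-bonded to N5, and N5 is double-bonded to the terminal nitrogen N2. The formal charges sit on these two nitrogens: plus on N5, minus on N2. In the second molecule, C6 is double-bonded to N7. N7 carries a methyl group, and C6 carries a hydrogen and a chain of two methylene units that ends in a cyano group.

Now the right side. C4, N5, N2, N7 and C6 make a ring of five atoms, and the drawing has no formal charges left. C4-N5 drops to a single bond, and C6-N7 drops to a single bond. N5 and N2 are drawn double-bonded to each other in the ring, and N7 keeps its methyl group. The cyano group is drawn alike on both sides.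

The step drawn here, read from left to right, is a 1,3-dipolar cycloaddition of a diazo compound to an imine.

We need two conventions on the board. For the energies, energies are given in electronic energy at B3LYP-D3(BJ)/def2-SVP in the gas phase, unless something else is named, and a barrier is counted from the complex of the two partners. For the bonds, bond orders are Wiberg bond orders in the IAO basis.

Where does the transition state lie? The transition state comes at 40% of the stretch of the path in which the bonds change.

How high is the climb to it? The calculation finds an 18.4 kcal/mol barrier in electronic energy above the complex of the two partners at B3LYP-D3(BJ)/def2-SVP in the gas phase. Beside it stands a 19.5 kcal/mol barrier in electronic energy above the complex of the two partners at ωB97M-V/def2-TZVP//B3LYP-D3(BJ)/def2-SVP in the gas phase.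

Which distances do C4-C6 and N2-N7 have where the energy peaks? At 40% of the stretch of the path in which the bonds change the electronic energy at B3LYP-D3(BJ)/def2-SVP in the gas phase is 18.4 kcal/mol above the complex of the two partners, with C4-C6 at 2.09 Å (bond order 0.43), N2-N7 at 2.24 Å (0.29).

How far have the two new bonds come by bond order at that saddle point? The two forming bonds have made 35% of their change in bond order at the transition state, on average: by that measure (under 40% early, over 60% late) it is early; where it lies on the way, in per cent of the stretch, is another measure.

We keep one plain statement on the board for the whole path: along the path the bonds change in one stage.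

We go on along the path and look again at C4-C6 and N2-N7: at 99% of the stretch of the path in which the bonds change the electronic energy at B3LYP-D3(BJ)/def2-SVP in the gas phase is 16.0 kcal/mol below the complex of the two partners, with C4-C6 at 1.56 Å (bond order 0.97), N2-N7 at 1.46 Å (1.02).

The point at 99% of that stretch is not the path's end: its energy stands 6.4 kcal/mol above the minimum at the product end of the path.

The step as a whole has a reaction energy of -22.4 kcal/mol in electronic energy between the minima at the two ends of the path at B3LYP-D3(BJ)/def2-SVP in the gas phase.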